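In `COC[C:7](COC)=[C:6]=O.[CH:8]#[CH:1]>>COC[C:7]1(COC)[C:6](=O)[CH:8]=[CH:1]1`, two bonds have to be made, C7-C1 and C6-C8, and two bonds already present, C7-C6 and C8-C1, have to be reduced in order. The step drawn here, read from left to right, is a [2+2] cycloaddition of a ketene with an alkyne to a cyclobutenone. No bond breaks outright, and every atom of the two reactants is present in the product. The ketene `COC[C:7](=[C:6]=O)COC` holds its reacting carbons in a cumulated chain: C7 is double-bonded to C6, and C6 is double-bonded to an oxygen atom. C6 bears no other substituent. C7 bears no hydrogen; its two further neighbours are the methylene carbons of two identical methoxymethyl groups. Each of these groups runs from C7 through the methylene carbon to an ether oxygen and ends in a methyl group. The alkyne `[CH:8]#[CH:1]` is ethyne: C8 and C1 are joined by a triple bond, and each bears one hydrogen atom and nothing else. Its two ends are identical as drawn, and the labels alone tell them apart. All three molecules are neutral as drawn. The pairing of the atoms is C7 with C1 and C6 with C8, so each carbon of the ketene's carbon-carbon double bond is joined to one carbon of the alkyne. C7-C6 drops to a single bond, and C8-C1, a triple bond in the reactant, is a double bond in the product. The carbon-oxygen double bond at C6, both methoxymethyl groups and the two carbon-hydrogen bonds of the alkyne stand outside the list of changes. The product `COC[C:7]1(COC)[CH:1]=[CH:8][C:6]1=O` has a new four-membered carbocycle of C7, C6, C8 and C1. In it C7 is a saturated carbon with both methoxymethyl groups, C6 is a ring carbonyl carbon, and C8 and C1 each keep their hydrogen. Both barriers count from the separated molecules, at B3LYP-D3(BJ)/def2-SVP, with geometries and harmonic frequencies of that level, as ideal gases at 298.15 K and 1 atm each; in this class two molecules meet at the saddle point. The Gibbs free energy of activation is the electronic barrier plus the changes in zero-point energy and thermal enthalpy, plus the entropy term, which is minus the temperature times the change in entropy. A correction of +11.0 kcal/mol leads from 27.9 kcal/mol in electronic energy to 38.9 kcal/mol in free energy. The entropy term alone comes to +11.6 kcal/mol: at the saddle point two molecules move as one unit, and free motion has turned into vibration. 70 reactions of the class are counted: their median correction is +11.9 kcal/mol, and four of five run from +10.2 kcal/mol to +13.6 kcal/mol; here it lies inside that range. For a further reaction of the class: its electronic barrier plus 11.9 kcal/mol, margin 1.7 kcal/mol: enough in at least four of five counted reactions. This reaction's own sum, 39.8 kcal/mol, misses the computed 38.9 kcal/mol by 0.9 kcal/mol: inside the margin.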